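The forecaster could see the structures and the bonds that change, and it could see no number of the calculation. The step as drawn is `NC(=O)[C:1](/[CH:4]=[CH:3]/COC[CH:5]=[CH2:7])=[CH2:6]>>NC(=O)[C:1]1=[CH:4][C@@H:3]2COC[C@@H:5]2[CH2:7][CH2:6]1`. As drawn, from left to right, this step is an intramolecular Diels-Alder reaction. In the reactant, C6, C1, C4 and C3 make up a chain of four carbons, with double bonds at C1-C6 and C3-C4 and an amide group on C1. C5-C7 is the terminal double bond of the allyl ether arm, and two methylene groups and an oxygen link C3 to C5. Two bonds form, C3-C5 and C6-C7. In the product C4-C1 is a double bond, while C3-C4, C1-C6 and C5-C7 are single bonds. The product is a bicycle, a six-membered carbocycle fused to a five-membered cyclic ether, and the amide group stays on the double bond of the carbocycle.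

The forecaster judged that the terminal alkene would bring no activation of its own. It thought that the amide group would give no help either. It reasoned that the tether would lower the entropic cost, and it reasoned that the short tether would also exact a price in the arrangement needed at the transition state. The barrier was expected to be that of a nearly unactivated step, with these two effects set against each other. The forecaster reasoned that the tether would hold C3 and C5 close, so C3-C5 should be the shorter partial bond. The forecaster expected C6-C7 between the two free termini to be the longer one. It judged that both forming bonds would still be long and that the carbon framework would be only partly pyramidalized. It concluded that the transition state would be central.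

Unless something else is named, barriers are counted from the minimum at the reactant end of the path and given in free energy (low modes after Grimme, 1 M), in the gas phase, at ωB97X-D/def2-TZVP//B3LYP-D3(BJ)/def2-SVP. The path runs in one stage, and the saddle point on it has a single imaginary frequency of 437i cm-1. The calculation puts the climb at a 23.6 kcal/mol barrier in free energy (low modes after Grimme, 1 M) above the minimum at the reactant end of the path at ωB97X-D/def2-TZVP//B3LYP-D3(BJ)/def2-SVP in the gas phase. The blind forecast of 27.5 kcal/mol for the barrier in free energy (low modes after Grimme, 1 M) above the minimum at the reactant end of the path at ωB97X-D/def2-TZVP//B3LYP-D3(BJ)/def2-SVP in the gas phase turned out 3.9 kcal/mol too high. Across the whole step comes a -38.6 kcal/mol reaction energy in free energy (low modes after Grimme, 1 M) between the minima at the two ends of the path at ωB97X-D/def2-TZVP//B3LYP-D3(BJ)/def2-SVP in the gas phase.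

Now the geometry of the saddle point. The optimised structure has C3-C5 at 2.38 Å at the transition state. The forecast of 2.18 Å for C3-C5 turned out 0.20 Å too short. The second forming bond appears as C6-C7 at 2.19 Å. The forecast of 2.38 Å for C6-C7 turned out 0.19 Å too long. The path ends with C3-C5 at 1.55 Å at the product end of the path and C6-C7 at 1.53 Å. In the imaginary mode, C3-C5 makes up 36% of the stretching of the two forming bonds in the imaginary mode, and C6-C7 makes up 64% of the stretching of the two forming bonds in the imaginary mode.

How far has the bonding come at the saddle point? By bond order is meant the Wiberg bond order in the IAO basis, by charge the IAO charge, at B3LYP-D3(BJ)/def2-SVP. The forming bonds carry a bond order of 0.26 for C3-C5 at the transition state and a bond order of 0.38 for C6-C7. The three bonds drawn double in the reactant stand with a bond order of 1.55 for C3-C4, a bond order of 1.45 for C1-C6 and a bond order of 1.56 for C5-C7, and the bond between them has a bond order of 1.31 for C4-C1. Measured against the whole path, C3-C5 has made 26% of its change in bond order, and C6-C7 has made 37% of its change in bond order. The structure has a synchronicity of 0.82 at the transition state. The two forming bonds have made 32% of their change in bond order on average at the transition state. The blind forecast that the transition state would be central does not hold: this is an early transition state.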